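`C/[C:7](N)=[N:8]\[CH:6]=[C:5](N)N`

Four atoms make up the ring in which the bonds change at the saddle point: C5, C6, N8 and C7. In the open chain `C/[C:7](N)=[N:8]\[CH:6]=[C:5](N)N` they stand in a row, C5 joined to C6 by a double bond, C6 to N8 by a single bond, N8 to C7 by a double bond. C5 carries two amino groups; C7 carries a methyl group and one amino group.

What has to happen for the chain to close? The two ends must meet. C5-C7 forms, and the product `C[C:7]1(N)[N:8]=[CH:6][C:5]1(N)N` is a four-membered ring. Inside it C5-C6 drops to a single bond, C6-N8 rises to a double bond, and C7-N8 drops to a single bond. The whole step reads `C/[C:7](N)=[N:8]\[CH:6]=[C:5](N)N>>C[C:7]1(N)[N:8]=[CH:6][C:5]1(N)N`.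

Where do the geometries come from? The saddle point and the minima on both sides of it were optimised at B3LYP-D3(BJ)/def2-SVP in the gas phase. Each of the other three levels is a single point on those structures. As for the convention, what follows is electronic energy at B3LYP-D3(BJ)/def2-SVP in the gas phase wherever nothing else is named, with each barrier counted from the minimum at the reactant end of the path.

How does the barrier respond when the level changes? Take the same functional and basis set with the dispersion term left off as the opening case. The calculation finds that going from B3LYP-D3(BJ)/def2-SVP to B3LYP/def2-SVP//B3LYP-D3(BJ)/def2-SVP, in electronic energy in the gas phase, moves the barrier, counted from the minimum at the reactant end of the path, by 0.9 kcal/mol, which counts as about the same.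

What comes of a change in both functional and basis set? Here the calculation finds that going from B3LYP-D3(BJ)/def2-SVP to M06-2X/def2-TZVP//B3LYP-D3(BJ)/def2-SVP, in electronic energy in the gas phase, raises the barrier, counted from the minimum at the reactant end of the path, by 1.5 kcal/mol.

And the remaining level, on the same basis set as the one just named? According to the calculation, going from B3LYP-D3(BJ)/def2-SVP to ωB97M-V/def2-TZVP//B3LYP-D3(BJ)/def2-SVP, in electronic energy in the gas phase, moves the barrier, counted from the minimum at the reactant end of the path, by 0.9 kcal/mol, which counts as about the same.

How high, then, is the climb from the open chain to the saddle point at each of these levels? The calculation gives a set of four values: keeping the structures of the saddle point and of the minima on both sides as B3LYP-D3(BJ)/def2-SVP gave them, the barrier in electronic energy above the minimum at the reactant end of the path in the gas phase is 43.9 kcal/mol at B3LYP-D3(BJ)/def2-SVP, 44.8 kcal/mol at B3LYP/def2-SVP, 45.4 kcal/mol at M06-2X/def2-TZVP and 43.0 kcal/mol at ωB97M-V/def2-TZVP.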